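A sceptic starts with what the drawing of `CO[C:1](=[CH2:4])[O:9][CH2:7]/[CH:5]=[CH:6]/C(C)(C)C` can settle. C1 carries a methoxy group and O9, and a double bond joins it to the methylene carbon C4. O9 leads on to a second methylene carbon, C7, and C7 is joined to C5. C5 and C6 share a trans double bond, and C6 bears a tert-butyl group. Those are the groups on the reacting atoms.

Which bonds have to change? C4-C6 forms and O9-C7 breaks. C1-O9 gains double-bond character and C7-C5 rises to a double bond. C4-C1 drops to a single bond, and C5-C6 drops to a single bond. The ester `[CH2:7]=[CH:5][C@H:6]([CH2:4][C:1](=[O:9])OC)C(C)(C)C` stands at the end. At the transition state the reacting atoms C1, C4, C6, C5, C7 and O9 form a ring of six atoms.

Where, then, is the fork? The list of bonds is common to both paths, and the paths go by the shape of that ring: one is the chair, the other the boat.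

The forecaster reasoned that the boat would set the two partial pi systems eclipsed, one on top of the other. It reasoned that the chair would stagger these contacts. The forecaster thought that the trans double bond would place the tert-butyl group pseudo-equatorially in the chair, and that the boat would push it toward the methoxy-bearing C1 end. The methoxy group on C1 was thought to be too small to reverse this. The forecaster expected that the chair path would have the lower barrier, and that the tert-butyl group would enlarge the gap between the two.

Energies are given in electronic energy at ωB97M-V/def2-TZVP//B3LYP-D3(BJ)/def2-SVP in the gas phase, unless something else is named, and a barrier is counted from the reactant at its lowest located minimum. As to the order of the two paths, the blind forecast that the chair path would have the lower barrier holds: the barrier in electronic energy above the reactant at its lowest located minimum at ωB97M-V/def2-TZVP//B3LYP-D3(BJ)/def2-SVP in the gas phase on the boat path, 27.3 kcal/mol, is higher than that on the chair path, 25.9 kcal/mol. The blind forecast of 6.0 kcal/mol for the gap by which the chair path would lie below the other, both barriers taken in electronic energy above the reactant at its lowest located minimum at ωB97M-V/def2-TZVP//B3LYP-D3(BJ)/def2-SVP in the gas phase, came out 4.6 kcal/mol too large.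

What has to be known next is the gap itself. In the calculation, the barrier in electronic energy above the reactant at its lowest located minimum at ωB97M-V/def2-TZVP//B3LYP-D3(BJ)/def2-SVP in the gas phase of the boat path lies 1.4 kcal/mol above that of the chair path. On the fork as a whole, the chair path is favoured over the boat path, of the paths computed.

Does the answer hang on the method? The barrier in electronic energy above the reactant at its lowest located minimum at B3LYP-D3(BJ)/def2-SVP in the gas phase on the chair path, 20.8 kcal/mol, and that on the boat path, 21.3 kcal/mol, are about the same. And what of the far end of the two paths, where the product is drawn alike? The reaction energy in electronic energy between the separate, relaxed molecules of the two sides at ωB97M-V/def2-TZVP//B3LYP-D3(BJ)/def2-SVP in the gas phase on the chair path, -33.3 kcal/mol, and that on the boat path, -33.3 kcal/mol, are about the same.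

That leaves the saddle points, and one convention comes in here: the bond orders are of Wiberg's kind, in the IAO basis, at B3LYP-D3(BJ)/def2-SVP. The transition state is early in both paths. The optimised chair structure shows 2.52 Å for C4-C6 and 1.90 Å for O9-C7 at the chair transition state, with a synchronicity of 0.67 at the chair transition state. The optimised boat structure shows 2.59 Å for C4-C6 and 1.92 Å for O9-C7 at the boat transition state, with a synchronicity of 0.61 at the boat transition state.

Which of the two bonds has moved on at each saddle point? At the chair transition state, C4-C6 is less advanced than O9-C7, and at the boat transition state, O9-C7 is further along than C4-C6.

What do the two structures share? The two paths are about the same in the O9-C7 distance and the mean share of their change in bond order that the two forming and breaking bonds have made, all at the transition state. And where do they part? C4-C6 at the chair transition state, 2.52 Å, is shorter than that bond at the boat transition state, 2.59 Å, and the synchronicity at the chair transition state, 0.67, is larger than that at the boat transition state, 0.61.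

Does the forming distance at the transition state go along with the barrier here?

In this pair the lower barrier in electronic energy above the reactant at its lowest located minimum at ωB97M-V/def2-TZVP//B3LYP-D3(BJ)/def2-SVP in the gas phase goes with the shorter C4-C6 distance at the transition state.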